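`C[C:6](Cl)=[C:2]=O.FC(F)[CH:3]=[O:1]`

How far does the barrier of this step differ from one level of theory to another when the structures stay as they are?

Let us start with the bonds. C6-C3 forms and C2-O1 forms, and these are the two new bonds of the step. C6-C2 drops to a single bond, and C3-O1 drops to a single bond.

Now look at the two molecules that meet. In `C[C:6](Cl)=[C:2]=O`, C6 carries the chlorine and the methyl group and is double-bonded to C2, and C2 is double-bonded to its own oxygen. In `[O:1]=[CH:3]C(F)F`, C3 carries the difluoromethyl group and a hydrogen and is double-bonded to O1. Draw the new bonds and you arrive at `C[C@@]1(Cl)C(=O)O[C@@H]1C(F)F`. Its ring holds four atoms, three carbons and one oxygen.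

The saddle point and the minima on both sides were optimised at B3LYP-D3(BJ)/def2-SVP. Every other level here is a single point on those geometries. A single point means that the energy is worked out on a structure held fixed, and nothing is optimised anew.

That leaves three plain questions for you. How high is the barrier at each level? What reaction energy does each level give? And by how much does each barrier stand apart from the one at the level of the geometry?

A word on the counting comes next: barriers are counted from the separated molecules; unless something else is named they are given in electronic energy, in the gas phase, at B3LYP-D3(BJ)/def2-SVP.

Take the barriers now, one level at a time. The level of the geometry itself yields a barrier in electronic energy above the separated molecules at B3LYP-D3(BJ)/def2-SVP in the gas phase that comes to 20.7 kcal/mol. Next comes a barrier in electronic energy above the separated molecules at B3LYP/def2-SVP//B3LYP-D3(BJ)/def2-SVP in the gas phase that comes to 26.0 kcal/mol. Beside it stands a barrier in electronic energy above the separated molecules at B3LYP/6-31G(d)//B3LYP-D3(BJ)/def2-SVP in the gas phase that comes to 26.2 kcal/mol. A third single point brings a barrier in electronic energy above the separated molecules at PBE0-D3(BJ)/def2-SVP//B3LYP-D3(BJ)/def2-SVP in the gas phase that comes to 18.8 kcal/mol. The remaining one gives a barrier in electronic energy above the separated molecules at M06-2X/6-311+G(d,p)//B3LYP-D3(BJ)/def2-SVP in the gas phase that comes to 28.0 kcal/mol.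

Now the reaction energies, over the same five levels and in the same order. The calculation starts with a reaction energy of -42.6 kcal/mol in electronic energy between the separate, relaxed molecules of the two sides at B3LYP-D3(BJ)/def2-SVP in the gas phase. Next to it comes a reaction energy of -36.9 kcal/mol in electronic energy between the separate, relaxed molecules of the two sides at B3LYP/def2-SVP//B3LYP-D3(BJ)/def2-SVP in the gas phase. The following entry is a reaction energy of -36.8 kcal/mol in electronic energy between the separate, relaxed molecules of the two sides at B3LYP/6-31G(d)//B3LYP-D3(BJ)/def2-SVP in the gas phase. After that we have a reaction energy of -50.8 kcal/mol in electronic energy between the separate, relaxed molecules of the two sides at PBE0-D3(BJ)/def2-SVP//B3LYP-D3(BJ)/def2-SVP in the gas phase. The series closes with a reaction energy of -42.3 kcal/mol in electronic energy between the separate, relaxed molecules of the two sides at M06-2X/6-311+G(d,p)//B3LYP-D3(BJ)/def2-SVP in the gas phase.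

That brings us to your question itself, with each barrier set against the one at the level of the geometry. Taking the levels in the order used above, going from B3LYP-D3(BJ)/def2-SVP to B3LYP/def2-SVP//B3LYP-D3(BJ)/def2-SVP, in electronic energy in the gas phase, raises the barrier, counted from the separated molecules, by 5.3 kcal/mol. For the second single point, going from B3LYP-D3(BJ)/def2-SVP to B3LYP/6-31G(d)//B3LYP-D3(BJ)/def2-SVP, in electronic energy in the gas phase, raises the barrier, counted from the separated molecules, by 5.4 kcal/mol. Turning to the third, going from B3LYP-D3(BJ)/def2-SVP to PBE0-D3(BJ)/def2-SVP//B3LYP-D3(BJ)/def2-SVP, in electronic energy in the gas phase, lowers the barrier, counted from the separated molecules, by 1.9 kcal/mol. Finally, going from B3LYP-D3(BJ)/def2-SVP to M06-2X/6-311+G(d,p)//B3LYP-D3(BJ)/def2-SVP, in electronic energy in the gas phase, raises the barrier, counted from the separated molecules, by 7.3 kcal/mol.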